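`CO/[CH:1]=[CH:5]/[CH:8]=[CH2:6].O=C1OC[CH:9]=[CH:3]1`

Start with the ring of six atoms in which the bonds change, C1, C5, C8, C6, C9 and C3, and with the drawing that holds them: `CO/[CH:1]=[CH:5]/[CH:8]=[CH2:6].O=C1OC[CH:9]=[CH:3]1>>CO[C@H:1]1[CH:5]=[CH:8][CH2:6][C@@H:9]2COC(=O)[C@H:3]12`. The step drawn here, read from left to right, is a Diels-Alder reaction. Left side, two molecules. The first is a methoxy-substituted butadiene, an open chain running C1, C5, C8, C6, with its double bonds at C5-C1 and C6-C8. The second is a butenolide, a five-membered lactone whose one carbon-carbon double bond is C9-C3. Right side, one molecule: a bicyclic lactone, where a new six-membered carbon ring shares an edge with the lactone ring. C6-C9 forms and C1-C3 forms, which closes the carbon ring. No connection between atoms breaks; what goes is double bonds. C9-C3 drops to a single bond, C5-C1 drops to a single bond and C6-C8 drops to a single bond. C8-C5 rises to a double bond, the one double bond of the new ring. Now the substituents at the reacting atoms. The methoxy group sits on C1, the lactone carbonyl on C3, and the ring methylene that leads to the ring oxygen on C9. C6 is a bare methylene end on the left and a ring methylene on the right. In the product C1, C9 and C3 are each drawn as stereocentres, with one hydrogen apiece. Both reaction energies are differences between the separate, relaxed molecules of the two sides, product side less reactant side; geometries, harmonic frequencies and energies are all computed at B3LYP-D3(BJ)/def2-SVP in the gas phase; in this class two molecules become one; free energies are for ideal gases at 298.15 K, each species at 1 atm. This step has an electronic reaction energy of -36.8 kcal/mol; in free energy it stands at -18.9 kcal/mol: a correction of +17.9 kcal/mol. +14.3 kcal/mol is the entropy term by itself: two freely moving molecules have become one, which trades translation and rotation for vibration; zero-point energy and thermal enthalpy make up the other +3.6 kcal/mol of the correction. For the 22,021 computed steps of whatever class in which two molecules become one, the largest with 28 non-hydrogen atoms, the corrections centre on a median of +18.1 kcal/mol, with four in five between +16.1 kcal/mol and +19.7 kcal/mol; without a class to go by, the estimate is the electronic reaction energy plus 18.1 kcal/mol, give or take 2.0 kcal/mol. The margin is too narrow for some kinds of joining, though, whose correction is only about 15 kcal/mol. In this one class 4,078 steps are counted: median correction +18.9 kcal/mol, four fifths of them between +17.3 kcal/mol and +19.7 kcal/mol; this step lies inside that range. The reaction energy in free energy of a further step of this class is estimated by its electronic reaction energy plus 18.9 kcal/mol, the margin being 1.6 kcal/mol, as far as that range reaches from the median; neither margin says how accurate a reaction energy is at this level: each measures the spread of the correction. The coarser rule, worked on this step, gives -18.7 kcal/mol where the calculation has -18.9 kcal/mol: 0.2 kcal/mol apart, inside the coarser rule's margin of 2.0 kcal/mol. The class's rule yields -36.8 kcal/mol plus 18.9 kcal/mol, that is -17.9 kcal/mol, and leaves 1.0 kcal/mol to the computed -18.9 kcal/mol: inside the class's margin of 1.6 kcal/mol; the nearer estimate is the coarser one.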